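Look at the two molecules as drawn. On the left you have `COc1ccccc1[N:2]=[N+:3]=[N-:6]`, an azide whose nitrogen N2 carries a benzene ring, and that ring holds a methoxy group on the carbon next to the one bonded to N2. On the right stands `C[C:5]#[C:1]Br`, where the triple bond joins C5, which bears a methyl group, to C1, which bears bromine. What has to happen? N2-C5 forms and N6-C1 forms, with N3 standing between N2 and N6. The product `COc1ccccc1-[n:2]1[n:3][n:6][c:1](Br)[c:5]1C` is a five-membered ring. Read it carefully: the methyl group stands on the ring carbon bonded to N2, and the bromine on the ring carbon bonded to N6.

Where does the saddle point of this step come from? It was optimised, like the minima on both sides, at B3LYP-D3(BJ)/def2-SVP. Every other level you meet here is a single point on those geometries. So what is open? How high is the barrier, and how far does the number differ from one level to another?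

Let me fix the convention: energies are given in electronic energy at B3LYP-D3(BJ)/def2-SVP in the gas phase, unless something else is named, and a barrier is counted from the separated molecules. We take the basis set first, then the functional. For the basis set, set against B3LYP-D3(BJ)/def2-SVP, B3LYP-D3(BJ)/def2-TZVP//B3LYP-D3(BJ)/def2-SVP raises the barrier, counted from the separated molecules, by 2.4 kcal/mol, both in electronic energy in the gas phase. For the functional, set against B3LYP-D3(BJ)/def2-SVP, PBE0-D3(BJ)/def2-SVP//B3LYP-D3(BJ)/def2-SVP moves the barrier, counted from the separated molecules, by 0.5 kcal/mol, which counts as about the same, both in electronic energy in the gas phase.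

And the barriers themselves, how high are they? The barrier in electronic energy above the separated molecules in the gas phase, always with the saddle point and the minima on both sides as optimised at B3LYP-D3(BJ)/def2-SVP, comes to 15.5 kcal/mol at B3LYP-D3(BJ)/def2-SVP, 17.9 kcal/mol at B3LYP-D3(BJ)/def2-TZVP and 16.0 kcal/mol at PBE0-D3(BJ)/def2-SVP.

What about the far end of the step? Now you count from the separated azide and alkyne to the relaxed product, and you take the levels in the same order. The calculation puts the step at a -73.4 kcal/mol reaction energy in electronic energy between the separate, relaxed molecules of the two sides at B3LYP-D3(BJ)/def2-SVP in the gas phase. Next stands a -67.4 kcal/mol reaction energy in electronic energy between the separate, relaxed molecules of the two sides at B3LYP-D3(BJ)/def2-TZVP//B3LYP-D3(BJ)/def2-SVP in the gas phase. Then comes a -81.6 kcal/mol reaction energy in electronic energy between the separate, relaxed molecules of the two sides at PBE0-D3(BJ)/def2-SVP//B3LYP-D3(BJ)/def2-SVP in the gas phase.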